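Two bonds carry this step, as `c1(C)[c:7]([O-:2])cc(c(/N=C/c2ccc(cc2)C(C)(C)C)c1)C(C)C.C[CH2:8][Br:5]>>c1(C(C)(C)C)ccc(cc1)/C=N/c1cc([c:7](cc1C(C)C)[O:2][CH2:8]C)C.[Br-:5]` shows them: O2-C8 forms and C8-Br5 breaks. In the substrate, O2 is the charged oxygen, bonded to ring carbon C7; in the bromoethane, C8 is the methylene carbon bearing Br5. In the product, O2 is bonded to both C7 and C8, Br5 stands alone as bromide, and the formal negative charge lies on Br5. In kind, the step is a displacement of halide from an alkyl halide by an aryloxide. How high is the saddle point between these two sides? Which kind of energy does that height refer to, and which zero? This discussion takes up each in turn.

One convention comes first: gas-phase electronic energy is meant, measured from the separated molecules, except where stated. Both geometries and energies were obtained with OrbMol v2, which is a neural network potential. For this step, that convention yields a barrier of 2.8 kcal/mol, in electronic energy, above the separated molecules. The barrier is that of a single initial conformer.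

Consider next the kind of energy. Each vibration can be described as lying between a plain oscillator and a free rotor, and the softer the vibration, the closer to the rotor. With that treatment, the same saddle point carries a barrier of 15.7 kcal/mol, in free energy (298 K and 1 atm, Grimme's treatment of low modes), above the separated molecules. Free energy instead of electronic energy raises the barrier from the separated molecules by 12.9 kcal/mol.

The remaining question concerns the zero. Two partners offer two of them: the molecules apart, and the two held together in a minimum of their own. The same saddle point also carries a barrier of 13.1 kcal/mol, in electronic energy, above the complex of both partners. Counting from the complex of both partners instead of the separate molecules puts 10.3 kcal/mol on the electronic barrier. In free energy, the corresponding figure is a barrier of 14.1 kcal/mol, in free energy, above the partners' complex. The potential was trained to match ωB97M-V in def2-TZVPD.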